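The question is which bonds change in `CC(C)(C)[C:3]#[N+:5][S-:2].[CH:9]#[CH:6]>>CC(C)(C)[c:3]1[n:5][s:2][cH:6][cH:9]1`, what barrier this step has in two kinds of calculation on one set of geometries, where it stands among the steps of its class, and what to allow for on a next step of that class.

In `CC(C)(C)[C:3]#[N+:5][S-:2]` a tert-butyl group sits on C3. C3 is joined by a triple bond to N5, which carries a formal positive charge, and N5 is joined to S2, which carries a formal negative charge and bears nothing else. In `[CH:9]#[CH:6]` there is no substituent at all: C9 and C6 are linked by a triple bond, and each bears one hydrogen. As drawn, the two alkyne carbons are identical, and their labels differ only in the partner each one takes.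

The step drawn here, read from left to right, is a 1,3-dipolar cycloaddition of a nitrile sulfide to an alkyne.

The reacting ends of the nitrile sulfide are C3 and S2, with N5 between them. Two bonds form: C3-C9 and S2-C6. No bond breaks, and no hydrogen shifts. C3-N5 and C9-C6 both start as triple bonds and both end as bonds of a ring. The tert-butyl group takes no part in any of these changes, and its central carbon stays attached to C3.

The product `CC(C)(C)[c:3]1[n:5][s:2][cH:6][cH:9]1` holds a new five-membered ring, closed by the two new bonds. C3 now bears the tert-butyl group, N5 and C9; S2 now bears N5 and C6; C6 and C9 each keep their hydrogen. The formal charges on N5 and S2 are gone as drawn.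

On geometries from B3LYP-D3(BJ)/def2-SVP throughout: electronic energies in the gas phase, with barriers from the separated molecules. Between B3LYP/def2-SVP and B3LYP-D3(BJ)/def2-SVP this step's barrier moves by -6.1 kcal/mol: from 11.7 kcal/mol to 5.6 kcal/mol. Eight of ten of the 298 steps of its class computed alike show a move between -10.0 kcal/mol and -6.1 kcal/mol, with a median of -8.1 kcal/mol: this step lies at the upper edge of that span. In eight of ten or more of these steps the class's median, added to the barrier at B3LYP/def2-SVP, gave the barrier at B3LYP-D3(BJ)/def2-SVP to within 2.0 kcal/mol: on a next step of the class computed alike allow for that much. This step's own sum, 3.6 kcal/mol, misses its barrier at B3LYP-D3(BJ)/def2-SVP by 2.0 kcal/mol: within the allowance.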